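Suppose you are handed this drawing and nothing else: `C[C:5](C)=[N+:1]=[N-:4].Fc1c(F)c(F)c(C[C:3]#[CH:6])c(F)c1F>>C[C:5]1(C)[N:1]=[N:4][C:3](Cc2c(F)c(F)c(F)c(F)c2F)=[CH:6]1`. The forecaster reasoned that C5 would be the nucleophilic end of the dipole and that C6 would be the accessible end of the alkyne.

The step drawn here, read from left to right, is a 1,3-dipolar cycloaddition of a diazo compound to an alkyne. Partner A is `C[C:5](C)=[N+:1]=[N-:4]`, which bears N1, N4 and C5, and partner B is `[CH:6]#[C:3]Cc1c(F)c(F)c(F)c(F)c1F`, which bears C3 and C6.

What can you read straight off the structures? C5 carries two methyl groups and is joined to N1, and N1 is joined to N4. C3 and C6 are the two alkyne carbons. C6 bears a hydrogen, and C3 bears a methylene that links it to a ring with five fluorine atoms. Two bonds form: C5-C6 and N4-C3. They close a five-membered ring made of C5, N1, N4, C3 and C6, and the two methyl groups stay on C5.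

So what would somebody make of this with no computer at hand? From that view of C5 and C6, the forecaster expected a shorter contact at C5-C6 than at N4-C3 in the transition state. The forecaster reasoned that the alkyne would be a stiff partner and that the forming bonds would stay long, so the transition state should be early. And the height of the barrier? The forecaster reasoned that the methylene would cut the ring off from conjugation with the triple bond, so the pentafluorobenzyl group should withdraw only weakly. The forecaster also reasoned that organizing the two partners should add an entropic cost to the barrier.

Now open the calculation and take your questions in turn. What kind of saddle point do you find? It has a single imaginary frequency of 441i cm-1, and along the path the bonds change in one stage.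

How long are the forming contacts there? Take C5-C6: the optimised structure has a C5-C6 distance of 2.24 Å at the transition state, and the forecast of 2.20 Å for C5-C6 is 0.04 Å shorter than the calculated value and counts as a hit. Now the other contact: the same geometry has an N4-C3 distance of 2.40 Å, and the forecast of 2.55 Å for N4-C3 is 0.15 Å longer than the calculated value and counts as a hit. Where do these contacts end up? The path closes with a C5-C6 distance of 1.50 Å at the product end of the path and an N4-C3 distance of 1.44 Å.

Look next at the motion across the saddle point. C5-C6 makes up 61% of the stretching of the two forming bonds in the imaginary mode, and N4-C3 makes up 39% of the stretching of the two forming bonds in the imaginary mode.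

For the next question you need a scale: the bond orders are of Wiberg's kind, in the IAO basis and the charges are IAO charges, at B3LYP-D3(BJ)/def2-SVP. How far have the new bonds come? The calculation assigns a bond order of 0.29 for C5-C6 at the transition state and a bond order of 0.22 for N4-C3. The bonds already present in the partners carry a bond order of 1.29 for C5-N1, a bond order of 2.59 for C6-C3 and a bond order of 2.27 for N1-N4. Measured against the whole change, C5-C6 stands at 29% of its change in bond order, and N4-C3 stands at 20% of its change in bond order. On average the two forming bonds stand at 24% of their change in bond order. The blind forecast that the transition state would be early holds: this is an early transition state.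

Now to the energies, where the level is ωB97M-V/def2-TZVP//B3LYP-D3(BJ)/def2-SVP in the gas phase, the energies are given in free energy (harmonic, 1 M) and a barrier is counted from the complex of the two partners, unless something else is named. Start with the frontier orbitals: the calculation places the HOMO of partner A at -5.4 eV at B3LYP-D3(BJ)/def2-SVP and the LUMO of partner A at -1.0 eV at B3LYP-D3(BJ)/def2-SVP. On the other side stand the HOMO of partner B at -7.3 eV at B3LYP-D3(BJ)/def2-SVP and the LUMO of partner B at -1.1 eV at B3LYP-D3(BJ)/def2-SVP. Which pairing of the two lies closer? The gap from the HOMO of partner A to the LUMO of partner B at B3LYP-D3(BJ)/def2-SVP, 4.3 eV, is smaller than the gap from the HOMO of partner B to the LUMO of partner A at B3LYP-D3(BJ)/def2-SVP, 6.2 eV. How much charge has moved by the saddle point? Partner A has given up 0.12 e of charge at the transition state, and partner B has taken up 0.12 e of charge at the transition state.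

What does it cost to bring each partner to its shape at the transition state? The electronic distortion energy of partner A at B3LYP-D3(BJ)/def2-SVP in the gas phase, 14.4 kcal/mol, is larger than that of partner B, 8.6 kcal/mol. Against that cost stands an electronic interaction energy of -15.5 kcal/mol between the two distorted partners at the transition state at B3LYP-D3(BJ)/def2-SVP in the gas phase.

Where does the path end? You arrive at a reaction energy that comes to -49.0 kcal/mol between the minima at the two ends of the path, in free energy (harmonic, 1 M) at ωB97M-V/def2-TZVP//B3LYP-D3(BJ)/def2-SVP in the gas phase.

And how high is the climb on the way there? One way of counting gives a barrier of 7.6 kcal/mol above the separated molecules, in electronic energy at B3LYP-D3(BJ)/def2-SVP in the gas phase. Then comes a barrier of 19.0 kcal/mol above the complex of the two partners, in free energy (harmonic, 1 M) at ωB97M-V/def2-TZVP//B3LYP-D3(BJ)/def2-SVP in the gas phase. The blind forecast of 19.5 kcal/mol for the barrier in free energy (harmonic, 1 M) above the complex of the two partners at ωB97M-V/def2-TZVP//B3LYP-D3(BJ)/def2-SVP in the gas phase lies 0.5 kcal/mol over the calculated value and counts as a hit.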